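The forecaster's first thought on seeing `CCOC(=O)[c:11]1[cH:8][cH:2][c:3]([O:5][CH2:4][CH:10]=[CH2:13])[cH:1][cH:6]1>>CCOC(=O)[C:11]1=[CH:8][C@@H:2]([CH2:13][CH:10]=[CH2:4])[C:3](=[O:5])[CH:1]=[CH:6]1` was that a benzene ring would be given up on the way across.

As drawn, from left to right, this step is a Claisen-type [3,3]-sigmatropic rearrangement of an allyl vinyl or allyl aryl ether, sulfide or amine.

Let us read the left side slowly. C3 carries O5, and O5 carries a three-carbon chain, C4, C10 and C13, with its double bond between C10 and C13. The ester group stands on C11, opposite C3 in the six-membered ring. Now the right side. C13 is bonded to C2, which carries a hydrogen and sits next to C3, and C3 is a carbonyl carbon. The chain has its double bond between C4 and C10. Reading across, C2-C13 forms and O5-C4 breaks. C3-O5 rises to a double bond, and C4-C10 rises to a double bond, while C10-C13 drops to a single bond. In the ring, C2-C3 and C2-C8 each drop to a single bond, and C8-C11 and C6-C1 each rise to a double bond. Six of the labelled atoms form a ring at the transition state, and its shape is a chair.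

Let us retrace what the forecaster made of this. The forecaster reasoned that the step would be uphill, since the benzene ring would be gone on the right. The forecaster argued that the ester group would pull density out of the ring. That pull should make C2 a weaker nucleophile toward C13, and it should make the ring less willing to give up its stabilization. The barrier was therefore expected to sit a little above that of a plain allyl phenyl ether. From the uphill step the forecaster inferred a late transition state. The oxygen-carbon bond should be substantially stretched by then, and the new carbon-carbon bond should be fairly advanced. The forecaster pictured a somewhat dissociative saddle point, with the breaking bond longer than the forming one.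

Now we turn to the calculation, and we take the breaking bond on the board. The computed path has an O5-C4 distance of 1.42 Å at the reactant end of the path and an O5-C4 distance of 2.15 Å at the transition state. The forecast of 2.20 Å for O5-C4 came out 0.05 Å too long, which counts as a hit.

The partner on the other side of the chair is C2-C13, absent on the left. The optimised structures have a C2-C13 distance of 1.57 Å at the product end of the path and a C2-C13 distance of 2.21 Å at the transition state. The forecast of 2.10 Å for C2-C13 came out 0.11 Å too short, which counts as a hit. The guess that the breaking bond would be longer than the forming one does not hold, though: at the transition state O5-C4 is slightly shorter than C2-C13.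

Distances are one language, and bond orders are another. For what comes next, bond orders are Wiberg bond orders in the IAO basis and charges are IAO charges, at B3LYP-D3(BJ)/def2-SVP. The saddle point has a C2-C13 bond order of 0.36 at the transition state and an O5-C4 bond order of 0.27. At the carbonyl end we find a C3-O5 bond order of 1.47. Along the chain stand a C4-C10 bond order of 1.52 and a C10-C13 bond order of 1.42. Inside the ring we have a C2-C3 bond order of 1.16, a C2-C8 bond order of 1.28 and a C8-C11 bond order of 1.50, and then a C6-C1 bond order of 1.62.

How far has each of the two main bonds come? C2-C13 stands at 38% of its change in bond order, and O5-C4 stands at 71% of its change in bond order. On average the two forming and breaking bonds stand at 55% of their change in bond order. On the look of the saddle point, the blind forecast that the transition state would be late does not hold: the transition state is central. Along the path the bonds change in one stage, and along the path C2-C13 lags behind O5-C4.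

Let us put the charges up next, each atom beside itself in the reactant. At the oxygen we find -0.32 e on O5 at the reactant end of the path and -0.45 e on O5 at the transition state. At the carbon bonded to that oxygen stand -0.04 e on C4 at the reactant end of the path and -0.15 e on C4 at the transition state. The far end of the chain has -0.28 e on C13 at the reactant end of the path and -0.19 e on C13 at the transition state. Its ring partner has -0.17 e on C2 at the reactant end of the path and -0.16 e on C2 at the transition state.

That leaves the energy of the step, and we need one convention on the board. Here, energies are given in electronic energy at ωB97M-V/def2-TZVP//B3LYP-D3(BJ)/def2-SVP in the gas phase, unless something else is named, and a barrier is counted from the reactant at its lowest located minimum. For the two sides of the step the calculation has a reaction energy in electronic energy between the separate, relaxed molecules of the two sides at ωB97M-V/def2-TZVP//B3LYP-D3(BJ)/def2-SVP in the gas phase that comes to 10.4 kcal/mol. The climb from the left side comes out as a 41.0 kcal/mol barrier in electronic energy above the reactant at its lowest located minimum at ωB97M-V/def2-TZVP//B3LYP-D3(BJ)/def2-SVP in the gas phase. The blind forecast of 35.0 kcal/mol for the barrier in electronic energy above the reactant at its lowest located minimum at ωB97M-V/def2-TZVP//B3LYP-D3(BJ)/def2-SVP in the gas phase came out 6.0 kcal/mol too low.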